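Which bonds change in the step `C/[C:4](=[CH:9]/[C:3](CC#N)=[O:6])[O:1][SiH:7](C)C>>C[C:4](/[CH:9]=[C:3](/CC#N)[O:6][SiH:7](C)C)=[O:1]`, and what sits at the reacting atoms?

The bond O6-Si7 has to form and the bond O1-Si7 has to break. The step drawn here, read from left to right, is a 1,5-shift of a silyl group between the two oxygens of a silyl enol ether of a 1,3-dicarbonyl compound. The reactant is a silyl enol ether in which O1 links Si7 to C4, and Si7 carries one hydrogen and two methyl groups. C4 bears a methyl group and is double-bonded to C9, a carbon with one hydrogen that is joined to C3. C3 is a ketone carbon: it holds O6 by a double bond and bears a methylene group with the cyano group on it. The product is a silyl enol ether as well, with Si7 on O6. C4-O1 rises to a double bond and C9-C4 drops to a single bond, which makes C4 a ketone carbon beside its methyl group. C3-C9 rises to a double bond and O6-C3 drops to a single bond, which leaves C3 with O6, C9 and the methylene group.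

Every barrier here is an electronic energy at B3LYP-D3(BJ)/def2-SVP; every structure stays as optimised in the gas phase; a solvent model changes the energy alone; each barrier stands above the reactant at its lowest located minimum. This step has a barrier of 9.4 kcal/mol in a conductor-like polarizable continuum model of acetonitrile and one of 8.9 kcal/mol in the SMD (solvation model based on density) continuum model of acetonitrile: the change of model shifts the barrier by -0.5 kcal/mol. Taking the 171 counted steps of the class together, the median shift of the barrier is -0.2 kcal/mol; eight of ten lie between -0.3 kcal/mol and -0.2 kcal/mol; this step, itself counted, lies below that span. For a further step that belongs to this class, to get the barrier in the SMD model of acetonitrile, take 0.2 kcal/mol off the one in the conductor-like model of acetonitrile; the margin that goes with the estimate is 0.1 kcal/mol (so far does the span reach from its median); the margin is on the shift alone, not on how true either model is. Worked through for this step, 9.4 kcal/mol less 0.2 kcal/mol equals 9.2 kcal/mol; the barrier computed in the SMD model of acetonitrile is 8.9 kcal/mol; the two lie 0.3 kcal/mol apart, outside the margin; without the 0.2 kcal/mol of the rule the gap is 0.5 kcal/mol.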